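`O=[C:4]1[CH:3]=[C:7](C(F)(F)F)[C@H:8]1c1ccco1`

Start with what is drawn. The ring holds four carbons. C4 carries the carbonyl oxygen, C3 carries one hydrogen, C7 carries the trifluoromethyl group, and C8 carries one hydrogen and the furyl group. C3 and C7 share the ring double bond, while C4 and C8 close the ring through a single bond. The reaction as drawn is `O=[C:4]1[CH:3]=[C:7](C(F)(F)F)[C@H:8]1c1ccco1>>O=[C:4]=[CH:3]/[C:7](C(F)(F)F)=[CH:8]/c1ccco1`.

As drawn, from left to right, this step is an electrocyclic ring opening of a cyclobutenone to a vinylketene.

Reading across the arrow, C4-C8 breaks, and no new bond forms anywhere. C4-C3 rises to a double bond, which gives the ketene on the right-hand side. C7-C8 rises to a double bond as well, and C3-C7 drops to a single bond. The furyl group stays on C8 and the trifluoromethyl group stays on C7 from left to right. For anyone planning to make this vinylketene, the practical questions are how far the ring bond has to stretch and what that costs in energy.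

The forecaster reasoned that the stretching of C4-C8 and the twisting of the two ends of that bond would be one single event. It expected one transition state with no intermediate, and it expected the path to run in one stage. The forecaster reasoned that opening the four-membered ring would supply the main driving force, and it argued that losing the conjugated enone would pay back part of that. The forecaster expected the step to be close to thermoneutral or mildly downhill, and that should place the transition state near the middle of the path. The forecaster thought the furyl group on C8 would help, with its conjugation into the new double bond lowering the transition state. It reasoned that the trifluoromethyl group on C7 would destabilize the ketene end slightly and nudge the barrier up. The forecaster reasoned that the barrier would come from balancing these effects against the intrinsic cost of the opening.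

Now for the calculation. For the bonds, the bond orders are of Wiberg's kind, in the IAO basis. For the energies, unless something else is named, an energy here is an electronic energy at B3LYP-D3(BJ)/def2-SVP in the gas phase, and a barrier is counted from the minimum at the reactant end of the path.

Where does the transition state lie? The transition state comes at 56% of the stretch of the path in which the bonds change. The breaking bond is the one to read at this point: at 56% of the stretch of the path in which the bonds change the electronic energy at B3LYP-D3(BJ)/def2-SVP in the gas phase is 18.9 kcal/mol above the minimum at the reactant end of the path, with C4-C8 at 2.09 Å (bond order 0.42). At what point on the path is that bond halfway gone? C4-C8 is half changed at 52% of the stretch of the path in which the bonds change. The blind forecast that the transition state would be central holds: judged by how far the bond changes have come, the transition state is central.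

Next comes the cost of reaching the saddle point, the number a chemist wants from the whole exercise of following the bond. The calculation arrives at an 18.9 kcal/mol barrier in electronic energy above the minimum at the reactant end of the path at B3LYP-D3(BJ)/def2-SVP in the gas phase. Beside it stands a 24.0 kcal/mol barrier in electronic energy above the minimum at the reactant end of the path at ωB97M-V/def2-TZVP//B3LYP-D3(BJ)/def2-SVP in the gas phase. On the height of the climb, the blind forecast of 27.0 kcal/mol for the barrier in electronic energy above the minimum at the reactant end of the path at B3LYP-D3(BJ)/def2-SVP in the gas phase came out 8.1 kcal/mol too high. As for the shape of the path, the blind forecast that the path would run in one stage holds: the path runs in one stage.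

Past the saddle point, how much of the ring bond remains? At 99% of the stretch of the path in which the bonds change the electronic energy at B3LYP-D3(BJ)/def2-SVP in the gas phase is 7.4 kcal/mol above the minimum at the reactant end of the path, with C4-C8 at 2.48 Å (bond order 0.10). At 99% of that stretch the path is not yet at its end: the energy there lies 14.8 kcal/mol above the minimum at the product end of the path. The whole step has a reaction energy in electronic energy between the minima at the two ends of the path at B3LYP-D3(BJ)/def2-SVP in the gas phase that comes to -7.4 kcal/mol.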